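`CC(=O)[CH:8]=[N+:7]=[N-:4].FC(F)(F)[N:6]=[CH2:9]`

Five atoms, C8, N7, N4, N6 and C9, form the ring in which the bonds change in `CC(=O)[CH:8]=[N+:7]=[N-:4].FC(F)(F)[N:6]=[CH2:9]>>CC(=O)[C@H:8]1[N:7]=[N:4][N:6](C(F)(F)F)[CH2:9]1`. The step drawn here, read from left to right, is a 1,3-dipolar cycloaddition of a diazo compound to an imine.

Start with what the drawing shows. C8 carries one hydrogen and the carbonyl group of the diazo compound. N7 bears a formal positive charge and the end atom N4 a formal negative one. In the partner, C9 is a methylene end, double-bonded to N6, and N6 carries the trifluoromethyl group. C8 must bond to C9 and N4 to N6, so two bonds form. C8-N7 drops to a single bond, and C9-N6 drops to a single bond. The drawn product `CC(=O)[C@@H]1CN(C(F)(F)F)N=N1` is a ring of five atoms.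

How high is the pass between the two separated molecules and that ring? Is the height a single figure, or does it move with the kind of energy quoted, the method and the medium?

A starting convention is needed: unless something else is named, an energy here is an electronic energy at ωB97M-V/def2-TZVP on geometries from B3LYP-D3(BJ)/def2-SVP in the gas phase, and a barrier is counted from the separated molecules. The climb to the saddle point comes out as a barrier of 13.5 kcal/mol in electronic energy above the separated molecules at ωB97M-V/def2-TZVP//B3LYP-D3(BJ)/def2-SVP in the gas phase.

Now go through the kinds of energy, one at a time. Counting zero-point energy, the calculation puts the saddle point at a barrier of 14.7 kcal/mol in electronic energy with zero-point energy above the separated molecules at ωB97M-V/def2-TZVP//B3LYP-D3(BJ)/def2-SVP in the gas phase. Next comes a barrier of 14.1 kcal/mol in enthalpy above the separated molecules at ωB97M-V/def2-TZVP//B3LYP-D3(BJ)/def2-SVP in the gas phase.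

The quantity after these is the difference between the saddle point and the starting molecules at a stated temperature and standard state, and it is the figure that enters a rate constant.

The plain treatment of the vibrations gives a barrier of 27.3 kcal/mol in free energy (harmonic, 1 atm) above the separated molecules at ωB97M-V/def2-TZVP//B3LYP-D3(BJ)/def2-SVP in the gas phase. A different handling of the low modes brings a barrier of 28.1 kcal/mol in free energy (low modes after Grimme, 1 atm) above the separated molecules at ωB97M-V/def2-TZVP//B3LYP-D3(BJ)/def2-SVP in the gas phase. With the standard state changed, the two treatments stand at a barrier of 25.4 kcal/mol in free energy (harmonic, 1 M) above the separated molecules at ωB97M-V/def2-TZVP//B3LYP-D3(BJ)/def2-SVP in the gas phase and a barrier of 26.2 kcal/mol in free energy (low modes after Grimme, 1 M) above the separated molecules at ωB97M-V/def2-TZVP//B3LYP-D3(BJ)/def2-SVP in the gas phase.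

Now keep the structures and change the method. The barrier in electronic energy above the separated molecules in the gas phase, always with the saddle point and the minima on both sides as optimised at B3LYP-D3(BJ)/def2-SVP, comes to 12.3 kcal/mol at B3LYP-D3(BJ)/def2-SVP, 17.2 kcal/mol at B3LYP/6-31G(d), 15.1 kcal/mol at B3LYP-D3(BJ)/def2-TZVP, 16.1 kcal/mol at ωB97X-D/def2-TZVP and 13.5 kcal/mol at ωB97M-V/def2-TZVP.

How far do the other methods move the figure from the one that made the geometries? Set against B3LYP-D3(BJ)/def2-SVP, B3LYP/6-31G(d)//B3LYP-D3(BJ)/def2-SVP raises the barrier, counted from the separated molecules, by 4.9 kcal/mol, both in electronic energy in the gas phase. Set against B3LYP-D3(BJ)/def2-SVP, B3LYP-D3(BJ)/def2-TZVP//B3LYP-D3(BJ)/def2-SVP raises the barrier, counted from the separated molecules, by 2.7 kcal/mol, both in electronic energy in the gas phase. Set against B3LYP-D3(BJ)/def2-SVP, ωB97X-D/def2-TZVP//B3LYP-D3(BJ)/def2-SVP raises the barrier, counted from the separated molecules, by 3.8 kcal/mol, both in electronic energy in the gas phase.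

Last comes the medium, with two solvents, each treated by two continuum models. Going from the gas phase to a conductor-like polarizable continuum model of toluene at B3LYP-D3(BJ)/def2-SVP, in electronic energy, moves the barrier, counted from the separated molecules, by 0.3 kcal/mol, which counts as about the same, and going from the gas phase to the SMD (solvation model based on density) continuum model of toluene at B3LYP-D3(BJ)/def2-SVP, in electronic energy, lowers the barrier, counted from the separated molecules, by 1.3 kcal/mol. Going from the gas phase to a conductor-like polarizable continuum model of acetonitrile at B3LYP-D3(BJ)/def2-SVP, in electronic energy, moves the barrier, counted from the separated molecules, by 0.6 kcal/mol, which counts as about the same, and going from the gas phase to the SMD (solvation model based on density) continuum model of acetonitrile at B3LYP-D3(BJ)/def2-SVP, in electronic energy, lowers the barrier, counted from the separated molecules, by 2.5 kcal/mol.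

What about the far side of the pass, where the ring stands closed? The step shows a reaction energy of -15.6 kcal/mol in electronic energy between the minima at the two ends of the path at ωB97M-V/def2-TZVP//B3LYP-D3(BJ)/def2-SVP in the gas phase. The same step shows a reaction energy of -11.3 kcal/mol in electronic energy between the minima at the two ends of the path at B3LYP-D3(BJ)/def2-SVP in the gas phase.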